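What happens in this step, and what barrier do I allow for: `CCC[C:5](=[CH2:4])[CH2:1][B-:8](F)(F)[N+:7](C)=[CH2:9]>>CCC[C:5]([CH2:4][CH2:9][N:7](C)[B:8](F)F)=[CH2:1]`?

C4-C9 has to be made and C1-B8 has to be broken. The step drawn here, read from left to right, is a transfer of the allyl group from boron to the imine carbon within the adduct of an allylborane with an imine, over a ring of six, giving an aminoborane.

The reactant is a single neutral molecule with two formal charges: B8 bears the negative one and N7 the positive one, and these two atoms are joined by a single bond. Besides N7, B8 carries two fluorines and the methylene carbon C1. C1 is joined to C5, which bears a propyl group and a double bond to the methylene end C4. N7 carries a methyl group and a double bond to the methylene carbon C9. At the saddle point the reacting atoms C1, C5, C4, C9, N7 and B8 form a ring of six, in a chair. As drawn, C4-C5 drops to a single bond, C5-C1 rises to a double bond, and N7-C9 drops to a single bond. The product has no formal charges: C1 is now a methylene end on C5, the new C4-C9 bond links C5 through two carbons to N7, and B8 bears two fluorines and N7.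

Electronic energies in the gas phase, barriers from the reactant at its lowest located minimum; both levels on geometries from B3LYP-D3(BJ)/def2-SVP. At B3LYP/def2-SVP this step's barrier is 4.8 kcal/mol, at B3LYP-D3(BJ)/def2-SVP 3.7 kcal/mol: a move by -1.1 kcal/mol. The class's own record, 192 steps computed alike: a median move of -1.5 kcal/mol, eight of ten from -2.7 kcal/mol to -0.6 kcal/mol: this step lies inside that span. On a next step computed alike the B3LYP/def2-SVP barrier and the class's median together estimate the barrier that B3LYP-D3(BJ)/def2-SVP would give, allowance 1.2 kcal/mol: it held in eight of ten or more of these steps. Left as it stands, this step's 4.8 kcal/mol at B3LYP/def2-SVP lies 1.1 kcal/mol from its barrier at B3LYP-D3(BJ)/def2-SVP; the class's median added gives a sum of 3.3 kcal/mol, 0.4 kcal/mol away: within the allowance. This step belongs to the 192 steps counted.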